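I start from the drawing: `CN(C)[C:6](COC/[CH:3]=[CH:1]/[CH:5]=[CH2:9])=[CH2:8]>>CN(C)[C@:6]12COC[C@@H:3]1[CH:1]=[CH:5][CH2:9][CH2:8]2`. C6 bears a dimethylamino group, and its double bond runs to C8, a bare methylene end. C6 also bears the tether: a methylene, an oxygen, a methylene. That tether ends on C3. From C3 a chain of four carbons runs on through C1 and C5 to C9, the second methylene end. The double bonds in that chain are C1-C3 and C9-C5.

Now the bonds. C9-C8 forms. C3-C6 forms. C5-C1 rises to a double bond. C1-C3, C9-C5 and C8-C6 each drop to a single bond. The product as drawn has a six-membered ring fused to a five-membered ring with the oxygen in it, and the dimethylamino group sits on a carbon shared by both rings.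

The step drawn here, read from left to right, is an intramolecular Diels-Alder reaction.

The optimised saddle point has its ring fusion trans. Two things are open. How high is the barrier for this step? How far does that number differ from one level to the next? I fix the structures now: the saddle point and the minima on both sides were optimised at B3LYP-D3(BJ)/def2-SVP, and every other level I use is a single point on those structures.

I need an energy, and I settle the convention first. The setting, unless another is named: electronic energy, B3LYP-D3(BJ)/def2-SVP, the gas phase, with a barrier measured from the reactant at its lowest located minimum. I begin at the geometry's own level, where the step has a 22.7 kcal/mol barrier in electronic energy above the reactant at its lowest located minimum at B3LYP-D3(BJ)/def2-SVP in the gas phase. The reaction comes with a -19.2 kcal/mol reaction energy in electronic energy between the reactant and the product, each at its lowest located minimum at B3LYP-D3(BJ)/def2-SVP in the gas phase.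

Next I swap only the basis set. What happens to the barrier? I get a 25.8 kcal/mol barrier in electronic energy above the reactant at its lowest located minimum at B3LYP-D3(BJ)/def2-TZVP//B3LYP-D3(BJ)/def2-SVP in the gas phase. Set against B3LYP-D3(BJ)/def2-SVP, B3LYP-D3(BJ)/def2-TZVP//B3LYP-D3(BJ)/def2-SVP raises the barrier, counted from the reactant at its lowest located minimum, by 3.1 kcal/mol; both barriers are in electronic energy in the gas phase. For the reaction I write down a -13.2 kcal/mol reaction energy in electronic energy between the reactant and the product, each at its lowest located minimum at B3LYP-D3(BJ)/def2-TZVP//B3LYP-D3(BJ)/def2-SVP in the gas phase.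

Now the basis set stays and the functional changes. This saddle point carries a 22.7 kcal/mol barrier in electronic energy above the reactant at its lowest located minimum at PBE0-D3(BJ)/def2-TZVP//B3LYP-D3(BJ)/def2-SVP in the gas phase. Set against B3LYP-D3(BJ)/def2-SVP, PBE0-D3(BJ)/def2-TZVP//B3LYP-D3(BJ)/def2-SVP moves the barrier, counted from the reactant at its lowest located minimum, by 0.0 kcal/mol: the two values count as about the same; both barriers are in electronic energy in the gas phase. The reaction comes with a -24.8 kcal/mol reaction energy in electronic energy between the reactant and the product, each at its lowest located minimum at PBE0-D3(BJ)/def2-TZVP//B3LYP-D3(BJ)/def2-SVP in the gas phase.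

Two levels remain, and they share one basis set. I take the first of them. The step has a 27.0 kcal/mol barrier in electronic energy above the reactant at its lowest located minimum at M06-2X/6-311+G(d,p)//B3LYP-D3(BJ)/def2-SVP in the gas phase. Set against B3LYP-D3(BJ)/def2-SVP, M06-2X/6-311+G(d,p)//B3LYP-D3(BJ)/def2-SVP raises the barrier, counted from the reactant at its lowest located minimum, by 4.3 kcal/mol; both barriers are in electronic energy in the gas phase. Its reaction entry is a -22.3 kcal/mol reaction energy in electronic energy between the reactant and the product, each at its lowest located minimum at M06-2X/6-311+G(d,p)//B3LYP-D3(BJ)/def2-SVP in the gas phase.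

On to the last one. I get a 28.2 kcal/mol barrier in electronic energy above the reactant at its lowest located minimum at ωB97X-D/6-311+G(d,p)//B3LYP-D3(BJ)/def2-SVP in the gas phase. Set against B3LYP-D3(BJ)/def2-SVP, ωB97X-D/6-311+G(d,p)//B3LYP-D3(BJ)/def2-SVP raises the barrier, counted from the reactant at its lowest located minimum, by 5.5 kcal/mol; both barriers are in electronic energy in the gas phase. I close with the reaction, which comes with a -24.1 kcal/mol reaction energy in electronic energy between the reactant and the product, each at its lowest located minimum at ωB97X-D/6-311+G(d,p)//B3LYP-D3(BJ)/def2-SVP in the gas phase.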